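Which groups stand at the reacting atoms of the step `CO[C:1]1=[CH:5]C[CH:7]=[CH:2]1.FC(F)(F)[CH:8]=[O:9]>>CO[C:1]1=[CH:2][C@H:7]2C[C@@H:5]1[O:9][C@H:8]2C(F)(F)F`, which bonds are new on the product side, and which are gone? As drawn, from left to right, this step is a hetero-Diels-Alder reaction of a diene with a heterodienophile. The methoxy group stands on C1, an inner carbon of the diene and the neighbour of the reacting carbon C5. The other reacting diene carbon, C7, neighbours the inner carbon C2, and C2, C5 and C7 each carry one hydrogen. A methylene group links C5 and C7, and the diene is a ring of five carbons with its double bonds at C1-C5 and C7-C2. The second molecule is trifluoroacetaldehyde, whose reacting carbon C8 carries the trifluoromethyl group and one hydrogen and is double-bonded to the reacting oxygen O9, which carries nothing further. The product is one bicyclic molecule: a ring of six atoms, C5, C1, C2, C7, C8 and O9, with the methylene group bridging C5 and C7. On the product side the new bond C7-C8 forms, and the new bond C5-O9 forms. Of the drawn double bonds, C1-C5 drops to a single bond, C7-C2 drops to a single bond and C8-O9 drops to a single bond, while C2-C1 rises to a double bond. All energies are electronic energies in the gas phase; a reaction energy is the difference between the separate, relaxed molecules of the two sides; one set of geometries, optimised at B3LYP-D3(BJ)/def2-SVP, serves both levels. For this step the calculation gives a reaction energy of -13.1 kcal/mol at B3LYP/def2-SVP and of -19.9 kcal/mol at B3LYP-D3(BJ)/def2-SVP; the shift is -6.8 kcal/mol. Over 648 counted steps of this class, the same change of level shifts the reaction energy by -6.7 kcal/mol in the median, by -8.3 kcal/mol to -5.1 kcal/mol in eight of ten; among those counted, this step lies inside that span. For a further step in this class, take 6.7 kcal/mol off the value at B3LYP/def2-SVP, and the result estimates that step's reaction energy at B3LYP-D3(BJ)/def2-SVP, usually to within 1.6 kcal/mol (how far that span reaches from its median); it is the shift's spread that the margin measures: how near either level comes to the true value is another matter. Applied to this step, the rule turns -13.1 kcal/mol into -19.8 kcal/mol (less 6.7 kcal/mol); the value computed at B3LYP-D3(BJ)/def2-SVP is -19.9 kcal/mol, a gap of 0.1 kcal/mol, inside the margin.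

How often such an estimate holds was counted on some computed cases of the class; for further cases it may hold less often.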